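`[H]/N=[C:2]([O:4]N)/[CH:3]=[CH:6]\O`

Four atoms carry the whole event: O4, C2, C3 and C6 make up the ring of reacting atoms at the saddle point. The reactant `[H]/N=[C:2]([O:4]N)/[CH:3]=[CH:6]\O` holds O4 on C2, the carbon that also bears the imine nitrogen. The product `N=[C:2]=[CH:3][CH:6](O)[O:4]N` holds the same oxygen, still tied to its amino group, on C6, the carbon with the hydroxyl group. So the aminooxy group moves along the chain of three carbons. C2-O4 breaks and C6-O4 forms. The link C6-C3 drops to a single bond, while C2-C3 rises to a double bond, and C2 ends up doubly bonded on both sides.

A sceptic asks what has to be fixed before any height can be quoted. Which level found the saddle point and the two minima next to it? All three structures were optimised at B3LYP-D3(BJ)/def2-SVP in the gas phase, and every other level here is a single point on those structures. As a convention, energies are given in electronic energy at B3LYP-D3(BJ)/def2-SVP in the gas phase, unless something else is named, and a barrier is counted from the minimum at the reactant end of the path.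

How high is the crossing at the level that found the geometries? The answer is a barrier in electronic energy above the minimum at the reactant end of the path at B3LYP-D3(BJ)/def2-SVP in the gas phase that comes to 61.1 kcal/mol. Where does the product end of the path lie? There the calculation finds a 19.6 kcal/mol reaction energy in electronic energy between the minima at the two ends of the path at B3LYP-D3(BJ)/def2-SVP in the gas phase.

What does a number like this owe to the level that produced it? Take the other two levels in turn. The next one yields a barrier in electronic energy above the minimum at the reactant end of the path at M06-2X/def2-TZVP//B3LYP-D3(BJ)/def2-SVP in the gas phase that comes to 61.0 kcal/mol. As for the shift, set against B3LYP-D3(BJ)/def2-SVP, M06-2X/def2-TZVP//B3LYP-D3(BJ)/def2-SVP moves the barrier, counted from the minimum at the reactant end of the path, by 0.0 kcal/mol, which counts as about the same, both in electronic energy in the gas phase. For the product end this level returns a 12.4 kcal/mol reaction energy in electronic energy between the minima at the two ends of the path at M06-2X/def2-TZVP//B3LYP-D3(BJ)/def2-SVP in the gas phase.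

And the remaining level? Its single points leave a barrier in electronic energy above the minimum at the reactant end of the path at ωB97M-V/def2-TZVP//B3LYP-D3(BJ)/def2-SVP in the gas phase that comes to 58.2 kcal/mol. The product end comes out with a 13.3 kcal/mol reaction energy in electronic energy between the minima at the two ends of the path at ωB97M-V/def2-TZVP//B3LYP-D3(BJ)/def2-SVP in the gas phase. What is the shift of the barrier this time? Set against B3LYP-D3(BJ)/def2-SVP, ωB97M-V/def2-TZVP//B3LYP-D3(BJ)/def2-SVP lowers the barrier, counted from the minimum at the reactant end of the path, by 2.9 kcal/mol, both in electronic energy in the gas phase.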